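`C[c:9]1[cH:4][cH:8]c(=O)o[cH:2]1.c1csc([C:7]#[CH:1])c1>>C[C:9]1=[CH:4][C@@H:8]2C(=O)O[C@H:2]1[CH:1]=[C:7]2c1cccs1`

`O=c1o[cH:2][c:9](F)[cH:4][cH:8]1.c1csc([C:7]#[CH:1])c1>>O=C1O[C@@H:2]2[C:9](F)=[CH:4][C@H:8]1[C:7](c1cccs1)=[CH:1]2`

Read from left to right, both reactions drawn here are of one class: each is a Diels-Alder reaction of a 2-pyrone with an alkyne.

The methyl member and the fluoro member differ at a single position: C9 of the pyrone carries a methyl group in the methyl member and a fluorine atom in the fluoro member. The rest of the two drawings is identical. The pyrone is a six-membered cyclic ester, with a ring oxygen and a carbonyl carbon side by side. Its four remaining ring carbons make up the diene, which runs C2, C9, C4, C8; C2 is bonded to the ring oxygen and C8 to the carbonyl carbon. The partner in both reactions is a thiophene with an ethynyl group on a carbon next to sulfur. C7 is the alkyne carbon attached to the thiophene, and C1 is the terminal alkyne carbon, which carries hydrogen. Two bonds form: C8-C7 and C2-C1. No bond breaks as drawn. In the drawn products, C4-C9 rises to a double bond, C8-C4 drops to a single bond, as does C9-C2, and C7-C1 is a double bond in place of the triple bond. The varied group stands on C9, an atom that forms no new bond and is directly bonded to C2, which forms one. Each product is a bicyclic lactone with C8 and C2 as bridgeheads, joined by three two-atom bridges: the ester unit, the C4-C9 double bond and the C7-C1 double bond. The thiophene ring remains on C7, and the varied group remains on C9.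

A gap is called only where it is larger than 1.0 kcal/mol; the zero of both barriers is the separated molecules; the kind of energy and the level stay the same throughout: electronic energy, at B3LYP-D3(BJ)/def2-SVP; one set of geometries, from the gas phase, serves both media.

In the gas phase the barrier is 16.1 kcal/mol for the methyl member and 14.6 kcal/mol for the fluoro member: the two lie 1.5 kcal/mol apart, and the fluoro member has the lower barrier.

In a conductor-like polarizable continuum model of toluene, the methyl member has a barrier of 16.4 kcal/mol and the fluoro member one of 15.0 kcal/mol; the gap is 1.4 kcal/mol, and the lower barrier is the fluoro member's.

The change from the gas phase to the conductor-like model of toluene moves the methyl member's barrier by +0.3 kcal/mol and the fluoro member's by +0.4 kcal/mol; the gap, the fluoro member's barrier less the methyl member's, goes from -1.5 kcal/mol to -1.4 kcal/mol: a move of 0.1 kcal/mol.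

Taking the counted pairs of the class together, 533 pairs of 315 reactions, a single barrier moves by a median of 0.7 kcal/mol, the gap of a pair by a median of 0.2 kcal/mol, signs left aside; eight of ten gaps stay within 0.5 kcal/mol; of the 344 pairs whose gap is called in the gas phase, the order in the conductor-like model of toluene is the same in 320, the reverse in none and too close to call in 24; this pair is one of those counted.

Where a further pair of the class comes in, what the gap is in the gas phase serves as the estimate in the conductor-like model of toluene, and eight of ten stay within 0.5 kcal/mol of that; the barriers themselves move at least twice as far: 0.7 kcal/mol in the median against 0.2 kcal/mol; how true the continuum model is lies outside these numbers.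

Worked on this pair: a move of 0.1 kcal/mol, within the allowance of 0.5 kcal/mol; the order of the two holds, with the fluoro member the lower in the gas phase as in the conductor-like model of toluene.

How often such an estimate holds was counted on some computed cases of the class; for further cases it may hold less often.

Outside that comparison, on the same geometries, the more reliable ωB97M-V/def2-TZVP gives gas-phase barriers of 24.9 kcal/mol for the methyl member and 25.0 kcal/mol for the fluoro member. By those values the two barriers are too close to rank. In toluene, by the same solvent shifts as above, they become 25.2 kcal/mol for the methyl member and 25.4 kcal/mol for the fluoro member, so there the two barriers are too close to rank.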